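What exactly happens, bond by bond, in the step `CCOc1cccc([C:5]#[N+:3][S-:9])c1.Cl[C:4]#[CH:2]>>CCOc1cccc(-[c:5]2[n:3][s:9][c:4](Cl)[cH:2]2)c1`?

Let us take it slowly and start with what is drawn. One molecule holds a chain of C5, N3 and S9. C5 carries a benzene ring with an ethoxy group, N3 bears the formal positive charge and S9 the formal negative charge. The other molecule has a triple bond between C2 and C4, with chlorine on C4 and hydrogen on C2. Partner A is `CCOc1cccc([C:5]#[N+:3][S-:9])c1`, which bears N3, C5 and S9, and partner B is `[CH:2]#[C:4]Cl`, which bears C2 and C4.

The step drawn here, read from left to right, is a 1,3-dipolar cycloaddition of a nitrile sulfide to an alkyne.

Two bonds form, C5-C2 and S9-C4. The product carries a five-membered ring. C5-N3 and C2-C4 are both triple bonds as drawn.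

Before any numbers, think about what the structures suggest. The forecaster reasoned that a large sulfur atom bonds at long range. It expected S9-C4 to stand farther out than C5-C2 at the transition state. It concluded that S9-C4 should be further along than C5-C2, with sulfur making early contact with the chlorinated carbon. The forecaster reasoned that nitrile sulfides are unstable, high-energy dipoles. It expected their additions to be fast, with the barrier raised somewhat by the need to bend the linear dipole.

Now the transition state itself. The optimised structure has C5-C2 at 2.31 Å and S9-C4 at 2.76 Å at the transition state. For C5-C2, the forecast of 2.25 Å for C5-C2 is 0.06 Å shorter than the calculated value and counts as a hit. The forecast of 2.40 Å for S9-C4 is 0.36 Å shorter than the calculated value.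

Lengths alone leave open how far each bond has come, and for that we need a convention: charges are IAO charges and bond orders are Wiberg bond orders in the IAO basis, at B3LYP-D3(BJ)/def2-SVP. The bond order of C5-C2 at the transition state, 0.22, and that of S9-C4, 0.20, are about the same. C5-C2 has made 18% of its change in bond order at the transition state, and S9-C4 has made 17% of its change in bond order. The blind forecast that S9-C4 would be further along than C5-C2 at the transition state does not hold: at the transition state, C5-C2 and S9-C4 are about equally far along. The two drawn triple bonds stand at a bond order of 2.17 for C5-N3 at the transition state and a bond order of 2.58 for C2-C4. Along the path the bonds change in one stage, and the transition state is early.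

So how high is the climb to this point? What follows is electronic energy at ωB97M-V/def2-TZVP on geometries from B3LYP-D3(BJ)/def2-SVP in the gas phase wherever nothing else is named, with each barrier counted from the separated molecules. The calculation gives a barrier of 13.4 kcal/mol in electronic energy above the separated molecules at ωB97M-V/def2-TZVP//B3LYP-D3(BJ)/def2-SVP in the gas phase. The blind forecast of 12.0 kcal/mol for the barrier in electronic energy above the separated molecules at ωB97M-V/def2-TZVP//B3LYP-D3(BJ)/def2-SVP in the gas phase lies 1.4 kcal/mol under the calculated value and counts as a hit.

You may also ask what it costs to bend each partner into shape. The electronic distortion energy of partner A at B3LYP-D3(BJ)/def2-SVP in the gas phase, 12.8 kcal/mol, is larger than that of partner B, 8.9 kcal/mol. Once the two bent partners interact, the balance is this: the 12.8 kcal/mol of electronic energy to distort partner A, the 8.9 kcal/mol of electronic energy to distort partner B and the electronic interaction energy of -12.4 kcal/mol between them add up to the barrier of 9.3 kcal/mol in electronic energy above the separated molecules at B3LYP-D3(BJ)/def2-SVP in the gas phase.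

Finally, where does the step end? Past the transition state the ring closes, and the path finishes with a reaction energy in electronic energy between the separate, relaxed molecules of the two sides at ωB97M-V/def2-TZVP//B3LYP-D3(BJ)/def2-SVP in the gas phase that comes to -90.0 kcal/mol.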